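`CC(C)C[C:4]1=[C:6](Cl)[CH2:5][N:7]=[N:9][CH2:2]1>>CC(C)C[C:4]([C:6](Cl)=[CH2:5])=[CH2:2].[N:7]#[N:9]`

`C[Si](C)(C)[C:4]1=[C:6](Cl)[CH2:5][N:7]=[N:9][CH2:2]1>>C[Si](C)(C)[C:4]([C:6](Cl)=[CH2:5])=[CH2:2].[N:7]#[N:9]`

The pair shown is made of two reactions of a single class: each time, from left to right as drawn, a retro-Diels-Alder loss of dinitrogen from a 3,6-dihydropyridazine to a diene.

What stays the same in both reactions is the frame around the reacting atoms: in the isobutyl member and in the trimethylsilyl member alike, the left-hand side is one molecule, a six-membered ring of C4, C6, C5, N7, N9 and C2 that carries chlorine on C6. The right-hand side of each holds two molecules: dinitrogen, made of N7 and N9, and an open-chain diene with the carbon sequence C2, C4, C6, C5. Two bonds of the left-hand side are gone on the right-hand side, C5-N7 and C2-N9, and the ring is gone with them. C5-C6 rises to a double bond, and so does C4-C2. C6-C4 drops to a single bond. N9-N7 rises to a triple bond. The one group that is changed stands on C4: isobutyl in the isobutyl member, trimethylsilyl in the trimethylsilyl member. On each side of each reaction it is bonded directly to C4, itself one of the atoms whose bonds change; the broken bonds C5-N7 and C2-N9 lie further off.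

One definition serves both members: right-hand side less left-hand side, taken between the separate, relaxed molecules of the two sides; which member has the lower, that is the more negative, reaction energy is said only for differences above 1.0 kcal/mol; the structures of reactants and products were optimised once, at B3LYP-D3(BJ)/def2-SVP, and both levels use them; what is compared throughout is the electronic reaction energy in the gas phase.

At B3LYP-D3(BJ)/def2-SVP the reaction energy of the isobutyl member is -28.6 kcal/mol and that of the trimethylsilyl member -27.6 kcal/mol, 1.0 kcal/mol from each other: no lower member is named.

For the reaction energy at B3LYP-D3(BJ)/def2-TZVP the calculation returns -35.2 kcal/mol for the isobutyl member and -33.7 kcal/mol for the trimethylsilyl member, so that the isobutyl member lies 1.5 kcal/mol lower.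

The difference, the trimethylsilyl member's reaction energy less the isobutyl member's, is itself a reaction energy: that of a formal exchange, the trimethylsilyl member's reaction run forwards and the isobutyl member's run backwards.

The step from B3LYP-D3(BJ)/def2-SVP to B3LYP-D3(BJ)/def2-TZVP changes the reaction energy of the isobutyl member by -6.6 kcal/mol and that of the trimethylsilyl member by -6.1 kcal/mol; the difference between the two changes by 0.5 kcal/mol, from +1.0 kcal/mol to +1.5 kcal/mol.

For 315 counted pairs from 253 reactions of the class, 0.3 kcal/mol is the median size of a difference's change, 6.1 kcal/mol that of a reaction energy's shift; in eight pairs out of ten the change is 0.7 kcal/mol or less; a lower member is named at B3LYP-D3(BJ)/def2-SVP in 240 pairs; at B3LYP-D3(BJ)/def2-TZVP that member stays lower in 224, gives way in none, and the call is too close in 16; the pairs counted for the class include this pair.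

Looking ahead to the next pair of this class, the difference at B3LYP-D3(BJ)/def2-TZVP can be put equal to the one at B3LYP-D3(BJ)/def2-SVP, a rule that is off by 0.7 kcal/mol or less eight times out of ten; the lower member stays the lower in 224 of 240 pairs that can be ranked; one reaction energy alone shifts by 6.1 kcal/mol in the median, at least double the 0.3 kcal/mol of a difference; what is measured is the change of level, not the error of either level.

The rule, applied to this pair, misses by 0.5 kcal/mol, within the 0.7 kcal/mol allowed; and a ranking is possible at B3LYP-D3(BJ)/def2-TZVP (the isobutyl member lower) but not at B3LYP-D3(BJ)/def2-SVP.

How often such an estimate holds was counted on some computed cases of the class; for further cases it may hold less often.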